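Two bonds have to be made in `CC[C:7]([CH:3]=[CH2:5])=[CH2:4].CC/[CH:2]=[N:8]/C>>CC[C:7]1=[CH:3][CH2:5][N:8](C)[C@@H:2](CC)[CH2:4]1`: C4-C2 and C5-N8. The drawn structures ask for more than these two new links. C2-N8 drops to a single bond, C4-C7 drops to a single bond, C3-C5 drops to a single bond, and C7-C3 rises to a double bond. An ethyl group stands on C7 and another on C2, while N8 carries a methyl group. The ring of the product, as drawn, holds six atoms: C7, C3, C5, N8, C2 and C4.

As drawn, from left to right, this step is a hetero-Diels-Alder reaction of a diene with a heterodienophile.

The saddle point and the minima on both sides were optimised at B3LYP-D3(BJ)/def2-SVP, in the gas phase, and every other level here is a single point on those geometries. At the saddle point the reacting atoms form a ring of six atoms, and the shape is endo, with ethyl as the reference group. Two questions are open. How high is the barrier at each level, and how far does each value stand from that of the geometry's own level?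

Unless something else is named, an energy here is an electronic energy at B3LYP-D3(BJ)/def2-SVP in the gas phase and a barrier is counted from the separated molecules. The reference value is a 20.8 kcal/mol barrier above the separated molecules, in electronic energy at B3LYP-D3(BJ)/def2-SVP in the gas phase. The first single point comes to a 30.6 kcal/mol barrier above the separated molecules, in electronic energy at B3LYP/6-31G(d)//B3LYP-D3(BJ)/def2-SVP in the gas phase. A change of functional on that basis set gives a 22.7 kcal/mol barrier above the separated molecules, in electronic energy at M06-2X/6-31G(d)//B3LYP-D3(BJ)/def2-SVP in the gas phase. The same functional on another basis set gives a 24.5 kcal/mol barrier above the separated molecules, in electronic energy at M06-2X/6-311+G(d,p)//B3LYP-D3(BJ)/def2-SVP in the gas phase. The remaining single point, with its own functional and basis set, comes to a 21.5 kcal/mol barrier above the separated molecules, in electronic energy at PBE0-D3(BJ)/def2-TZVP//B3LYP-D3(BJ)/def2-SVP in the gas phase.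

What separates the two sides of the step? The reference here is a reaction energy of -32.8 kcal/mol between the separate, relaxed molecules of the two sides, in electronic energy at B3LYP-D3(BJ)/def2-SVP in the gas phase. The first single point gives a reaction energy of -22.3 kcal/mol between the separate, relaxed molecules of the two sides, in electronic energy at B3LYP/6-31G(d)//B3LYP-D3(BJ)/def2-SVP in the gas phase. Next comes a reaction energy of -37.5 kcal/mol between the separate, relaxed molecules of the two sides, in electronic energy at M06-2X/6-31G(d)//B3LYP-D3(BJ)/def2-SVP in the gas phase. Its companion on the other basis set gives a reaction energy of -33.3 kcal/mol between the separate, relaxed molecules of the two sides, in electronic energy at M06-2X/6-311+G(d,p)//B3LYP-D3(BJ)/def2-SVP in the gas phase. The remaining single point gives a reaction energy of -35.5 kcal/mol between the separate, relaxed molecules of the two sides, in electronic energy at PBE0-D3(BJ)/def2-TZVP//B3LYP-D3(BJ)/def2-SVP in the gas phase.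

How far from the reference does each barrier stand? Taking the levels in the same order, with B3LYP-D3(BJ)/def2-SVP as the reference, B3LYP/6-31G(d)//B3LYP-D3(BJ)/def2-SVP gives a barrier, counted from the separated molecules, that is 9.8 kcal/mol higher, in electronic energy in the gas phase. For the next level, with B3LYP-D3(BJ)/def2-SVP as the reference, M06-2X/6-31G(d)//B3LYP-D3(BJ)/def2-SVP gives a barrier, counted from the separated molecules, that is 1.9 kcal/mol higher, in electronic energy in the gas phase. On the other basis set, with B3LYP-D3(BJ)/def2-SVP as the reference, M06-2X/6-311+G(d,p)//B3LYP-D3(BJ)/def2-SVP gives a barrier, counted from the separated molecules, that is 3.7 kcal/mol higher, in electronic energy in the gas phase. Finally, with B3LYP-D3(BJ)/def2-SVP as the reference, PBE0-D3(BJ)/def2-TZVP//B3LYP-D3(BJ)/def2-SVP moves the barrier, counted from the separated molecules, by no more than 0.7 kcal/mol, in electronic energy in the gas phase: the two values count as about the same.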